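The forecaster in this case had the drawn structures and the list of changing bonds in view, and no computed number at all. The step as drawn is `C(C)C[NH2+:7][C@@](C/C(c1nc2c(s1)cccc2)=C\c1cccc(c1)O)([O-:3])OCC(F)(F)F.c1c[nH:5][c:1](cc1)=[O:2]>>C(F)(F)(CO[C@@]([NH:7]CCC)([OH:3])C/C(=C\c1cccc(c1)O)c1nc2c(s1)cccc2)F.[OH:2][c:1]1[n:5]cccc1`. The step is a proton relay via 2-pyridone that turns a zwitterionic tetrahedral adduct into the neutral one.

In the substrate N7 and O3 sit on the same carbon, which also carries the trifluoroethoxy group. N7 bears H7 and a positive formal charge, and O3 bears a negative one. In the pyridone N5 bears H5, and C1 bears O2. The bonds O3-H5 and H7-O2 form, while N7-H7 and N5-H5 break. In the products the former H5 sits on O3 and the former H7 sits on O2.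

The forecaster reasoned that the separated charges would make the substrate a high-energy species. The forecaster thought the pull of O3 on H5 would be the strongest driving force. It reasoned that O3 would take H5 first and that the negative charge developing on the pyridone would then make O2 basic enough to take H7 from N7. The N5-H5 bond should be clearly stretched at the saddle point, with H5 close to the centre. H7 should lie nearer N7, and its contact to O2 should be long. The forecaster expected the barrier to be mainly the cost of squeezing the ring that the two molecules form and stretching the nitrogen-hydrogen bond.

Now the computed structures. The two bonds that break appear in the reactant as N7-H7 measuring 1.05 Å at the path's reactant end and N5-H5 measuring 1.05 Å in the path's first minimum. The saddle point shows N7-H7 at 1.12 Å in the transition state beside O3-H5 of length 1.15 Å at the saddle point. On the pyridone side, the computed structure has N5-H5 at 1.36 Å in the transition state. The forecast of 1.35 Å for N5-H5 was 0.01 Å too short. N5-H5 in the transition state, 1.36 Å, is longer than N7-H7, 1.12 Å. Toward O2, the same structure has H7-O2 at 1.44 Å at the saddle point. The guess of 1.50 Å for H7-O2 was 0.06 Å too long. H7-O2 at the saddle point, 1.44 Å, is longer than O3-H5, 1.15 Å. In the product the new bonds come to O3-H5 measuring 0.99 Å in the path's last minimum and H7-O2 measuring 1.00 Å at the path's product end.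

How far each bond has changed is a matter for bond orders, and Wiberg bond orders were computed with GFN2-xTB. At the transition state the two new bonds have an O3-H5 bond order of 0.51 in the transition structure and an H7-O2 bond order of 0.23. The two bonds that break have an N7-H7 bond order of 0.65 and an N5-H5 bond order of 0.36. Between C1 and O2 the structure has an O2-C1 bond order of 1.34.

What remains is the energy of the step. OrbMol v2 (a neural network potential) provided energies and geometries. As a convention, gas-phase electronic energy is meant, counted from the minimum on the reactant side, save where noted; at the start of the path the molecules lie together as a single complex. The step as drawn has a reaction energy that comes to -2.8 kcal/mol between the minima at either end, the products staying together as one complex. For the relay, the calculation arrives at a barrier that comes to 4.7 kcal/mol. The blind forecast of 3.0 kcal/mol for the barrier lay 1.7 kcal/mol too low. The barrier comes from a single initial conformer. The potential imitates ωB97M-V with def2-TZVPD. To agree with DFT on similar steps, the energy of the saddle point was lowered by three tenths of a kcal/mol.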